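`CC(=O)[C:9]#[N+:8][O-:3].CO[C@@H](C)[CH:5]=[O:4]`

An acetyl group sits on C9, and a carbon bearing a methoxy group, a methyl group and one hydrogen sits on C5, in the reaction as drawn: `CC(=O)[C:9]#[N+:8][O-:3].CO[C@@H](C)[CH:5]=[O:4]>>CO[C@@H](C)[C@H:5]1[O:3][N:8]=[C:9](C(C)=O)[O:4]1`. As drawn, from left to right, this step is a 1,3-dipolar cycloaddition of a nitrile oxide to a carbonyl group.

What is each molecule? The nitrile oxide `CC(=O)[C:9]#[N+:8][O-:3]` joins C9 to N8 by a triple bond and N8 to O3 by a single bond. N8 carries the formal positive charge and O3 the formal negative charge. C9 bears no hydrogen, only the acetyl group, whose ketone carbonyl stays as it is drawn on both sides of the arrow. The aldehyde `CO[C@@H](C)[CH:5]=[O:4]` has a double bond between C5 and O4, and C5 bears one hydrogen. The neighbouring carbon is a stereocentre, drawn with a defined configuration, and it carries the methoxy group.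

Which bonds change? Two bonds form: C9-O4 and O3-C5. The aldehyde oxygen thus becomes attached to the carbon of the nitrile oxide, and the oxygen of the nitrile oxide to the aldehyde carbon. C9-N8 drops from a triple to a double bond, and O4-C5 drops to a single bond. N8 and O3 remain bonded to each other.

What is new in the product? The product `CO[C@@H](C)[C@H:5]1[O:3][N:8]=[C:9](C(C)=O)[O:4]1` holds a new five-membered ring with three heteroatoms, two oxygens and one nitrogen. C5 now stands between O3 and O4 and has become a second stereocentre as drawn. C9 now bears O4, the acetyl group and a double bond to N8. The formal charges of the nitrile oxide are gone.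

Gas phase, electronic energies, barriers from the separated molecules; the geometries come from B3LYP-D3(BJ)/def2-SVP. This step's barrier reads 13.6 kcal/mol at B3LYP/def2-SVP and 7.9 kcal/mol at B3LYP-D3(BJ)/def2-SVP, a move by -5.7 kcal/mol. Eight of ten of the 42 steps of its class computed alike show a move between -6.5 kcal/mol and -4.8 kcal/mol, with a median of -5.4 kcal/mol: this step lies inside that span. Add the class's median to a barrier at B3LYP/def2-SVP: in eight of ten or more of these steps the sum lay within 1.1 kcal/mol of the barrier at B3LYP-D3(BJ)/def2-SVP; on a next step of the class allow for as much. On this step itself 13.6 kcal/mol with the median added gives 8.2 kcal/mol, 0.3 kcal/mol from the 7.9 kcal/mol at B3LYP-D3(BJ)/def2-SVP: within that allowance; with nothing added the two barriers lie 5.7 kcal/mol apart; this step is one of the 42 steps counted.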